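`N#C/[CH:8]=[CH:3]/[CH:7]=[CH2:9].O=[N+]([O-])[C:2]#[C:4]C(F)(F)F>>N#C[C@@H:8]1[CH:3]=[CH:7][CH2:9][C:2]([N+](=O)[O-])=[C:4]1C(F)(F)F`

`C/[CH:8]=[CH:3]/[CH:7]=[CH2:9].O=[N+]([O-])[C:2]#[C:4]C(F)(F)F>>C[C@@H:8]1[CH:3]=[CH:7][CH2:9][C:2]([N+](=O)[O-])=[C:4]1C(F)(F)F`

The two reactions drawn here belong to one class: read from left to right, each is a Diels-Alder reaction with an alkyne as the dienophile.

One group differs between the two drawings: the cyano member has a cyano group on C8, the methyl member has a methyl group there, and every other atom is common to both. In each member the diene is an open chain running C8, C3, C7, C9, with double bonds between C8 and C3 and between C7 and C9, and C9 is a bare methylene end. The partner is one and the same alkyne in both: C2 and C4 are joined by the triple bond, with a nitro group on C2 and a trifluoromethyl group on C4.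

Two bonds form in both members, C9-C2 and C8-C4, and none breaks. C3-C8 drops to a single bond, C9-C7 drops to a single bond, and C7-C3 rises to a double bond. C2-C4 is drawn triple in the alkyne and double in the product. That puts the changed group directly on a reacting atom: C8 keeps it and takes a new bond to the carbon bearing the trifluoromethyl group.

Each product is a ring of six carbons, with C9 as its methylene and C8 as a stereocentre holding the cyano or methyl group.

No structure is optimised anew for the other kind of energy: geometries and harmonic frequencies are those of B3LYP-D3(BJ)/def2-SVP; the level and the medium stay the same throughout: B3LYP-D3(BJ)/def2-SVP, in the gas phase; a gap is called only where it is larger than 1.0 kcal/mol; both members' barriers are counted from the separated molecules; a zero-point-corrected energy holds the electronic energy and the zero-point energy of the harmonic vibrations.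

In electronic energy one finds a barrier of 7.7 kcal/mol for the cyano member and of 2.7 kcal/mol for the methyl member; between the two lies a gap of 5.0 kcal/mol, the methyl member being the lower.

The barriers in the zero-point-corrected energy are 8.8 kcal/mol for the cyano member and 4.0 kcal/mol for the methyl member: the two lie 4.8 kcal/mol apart, and the methyl member has the lower barrier.

With the change of the kind of energy the cyano member's barrier moves by +1.1 kcal/mol and the methyl member's by +1.3 kcal/mol: the gap (the methyl member's barrier less the cyano member's) goes from -5.0 kcal/mol to -4.8 kcal/mol and so moves by 0.2 kcal/mol.

Among 215 counted pairs that 239 reactions of the class form, a barrier's move has a median size of 1.1 kcal/mol, a gap's move one of 0.1 kcal/mol, and eight of ten gaps move by no more than 0.2 kcal/mol; 138 of the pairs have a gap that is called in electronic energy: in the zero-point-corrected energy the order is kept in 134 of these, turned round in none and too close to call in 4; this pair is one of those counted.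

For a further pair of this class, the gap in the zero-point-corrected energy is estimated as the gap in electronic energy, plus or minus 0.2 kcal/mol in eight cases of ten; the barriers themselves move at least twice as far: 1.1 kcal/mol in the median against 0.1 kcal/mol; none of these numbers says how accurate the harmonic treatment is.

With 0.2 kcal/mol, the move of this pair's gap lies within the allowance of 0.2 kcal/mol; the order of the two holds, with the methyl member the lower in electronic energy as in the zero-point-corrected energy.

How often such an estimate holds was counted on some computed cases of the class; for further cases it may hold less often.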